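As drawn, the step reads `O=C1CC[N+:2](=[CH2:3])[N-:6]1.CC(=O)N[C:4](C)=[CH2:7]>>CC(=O)N[C@:4]1(C)[N:6]2C(=O)CC[N:2]2[CH2:3][CH2:7]1`. One partner is a five-membered ring in which N2 carries a positive formal charge and the exocyclic methylene C3, while the neighbouring N6 carries a negative formal charge and is bonded to the ring's carbonyl carbon. In the other partner, C4 of the alkene bears a methyl group and the nitrogen of an acetylamino group, and C7 is a methylene end. Two bonds form, C3-C7 and N6-C4, while C3-N2 and C7-C4 each drop to a single bond. N2, C3, C7, C4 and N6 then make up a new ring in the product. As drawn, from left to right, this step is a 1,3-dipolar cycloaddition of an azomethine imine to an alkene.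

The saddle point of this step, of endo shape with methyl as the reference group, and the minima on both sides were optimised at B3LYP-D3(BJ)/def2-SVP in the gas phase. Every other level here is a single point on those structures. How high is the barrier at each level, what does the reaction energy come to, and how far does each barrier lie from the value at the geometry's own level?

Unless something else is named, an energy here is an electronic energy at B3LYP-D3(BJ)/def2-SVP in the gas phase and a barrier is counted from the complex of the two partners. For the optimised structures, the calculation gives a barrier of 16.1 kcal/mol at B3LYP-D3(BJ)/def2-SVP in the gas phase, in electronic energy, above the complex of the two partners. The first single point yields a barrier of 16.7 kcal/mol at B3LYP/def2-SVP//B3LYP-D3(BJ)/def2-SVP in the gas phase, in electronic energy, above the complex of the two partners. Next comes a barrier of 17.4 kcal/mol at B3LYP-D3(BJ)/def2-TZVP//B3LYP-D3(BJ)/def2-SVP in the gas phase, in electronic energy, above the complex of the two partners. A further single point brings a barrier of 18.1 kcal/mol at M06-2X/6-31G(d)//B3LYP-D3(BJ)/def2-SVP in the gas phase, in electronic energy, above the complex of the two partners. Beside it stands a barrier of 18.5 kcal/mol at M06-2X/6-311+G(d,p)//B3LYP-D3(BJ)/def2-SVP in the gas phase, in electronic energy, above the complex of the two partners. The series closes with a barrier of 14.9 kcal/mol at PBE0-D3(BJ)/def2-TZVP//B3LYP-D3(BJ)/def2-SVP in the gas phase, in electronic energy, above the complex of the two partners.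

Now the reaction energies. The optimised structures give a reaction energy of -22.2 kcal/mol at B3LYP-D3(BJ)/def2-SVP in the gas phase, in electronic energy, between the minima at the two ends of the path. The first single point yields a reaction energy of -22.4 kcal/mol at B3LYP/def2-SVP//B3LYP-D3(BJ)/def2-SVP in the gas phase, in electronic energy, between the minima at the two ends of the path. Next comes a reaction energy of -17.0 kcal/mol at B3LYP-D3(BJ)/def2-TZVP//B3LYP-D3(BJ)/def2-SVP in the gas phase, in electronic energy, between the minima at the two ends of the path. A further single point brings a reaction energy of -28.8 kcal/mol at M06-2X/6-31G(d)//B3LYP-D3(BJ)/def2-SVP in the gas phase, in electronic energy, between the minima at the two ends of the path. Beside it stands a reaction energy of -26.2 kcal/mol at M06-2X/6-311+G(d,p)//B3LYP-D3(BJ)/def2-SVP in the gas phase, in electronic energy, between the minima at the two ends of the path. The series closes with a reaction energy of -27.6 kcal/mol at PBE0-D3(BJ)/def2-TZVP//B3LYP-D3(BJ)/def2-SVP in the gas phase, in electronic energy, between the minima at the two ends of the path.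

What remains is each barrier set against the geometry's own level. For the first single point, from B3LYP-D3(BJ)/def2-SVP to B3LYP/def2-SVP//B3LYP-D3(BJ)/def2-SVP the barrier, counted from the complex of the two partners, moves by 0.6 kcal/mol: the two values count as about the same; both barriers are in electronic energy in the gas phase. For the next one, from B3LYP-D3(BJ)/def2-SVP to B3LYP-D3(BJ)/def2-TZVP//B3LYP-D3(BJ)/def2-SVP the barrier, counted from the complex of the two partners, rises by 1.3 kcal/mol; both barriers are in electronic energy in the gas phase. With the further single point, from B3LYP-D3(BJ)/def2-SVP to M06-2X/6-31G(d)//B3LYP-D3(BJ)/def2-SVP the barrier, counted from the complex of the two partners, rises by 2.0 kcal/mol; both barriers are in electronic energy in the gas phase. Beside it, from B3LYP-D3(BJ)/def2-SVP to M06-2X/6-311+G(d,p)//B3LYP-D3(BJ)/def2-SVP the barrier, counted from the complex of the two partners, rises by 2.4 kcal/mol; both barriers are in electronic energy in the gas phase. Finally, from B3LYP-D3(BJ)/def2-SVP to PBE0-D3(BJ)/def2-TZVP//B3LYP-D3(BJ)/def2-SVP the barrier, counted from the complex of the two partners, falls by 1.2 kcal/mol; both barriers are in electronic energy in the gas phase.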